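Read the two alkene partners as drawn. In `[CH2:6]=[C:9](C)NC(C)=O` the carbon C9 carries a methyl group and an acetamido group, and C6 is a methylene end. In `[CH2:6]=[C:9](C)C(C)=O` the same C9 carries the same methyl group and an acetyl group, and C6 is again a methylene end. The acetyl group stands on C9 through its carbonyl carbon; in the acetamido group a nitrogen lies between C9 and the carbonyl carbon. Both alkenes meet the same azide, `[N-:1]=[N+:4]=[N:2]c1cccc(F)c1`, whose nitrogens run N2, N4, N1 from the fluorophenyl ring outwards. The acetamido reaction as drawn is `Fc1cccc([N:2]=[N+:4]=[N-:1])c1.CC(=O)N[C:9](C)=[CH2:6]>>CC(=O)N[C@:9]1(C)[N:2](c2cccc(F)c2)[N:4]=[N:1][CH2:6]1`, and the acetyl reaction is drawn in the same way. N2-C9 forms and N1-C6 forms, C9-C6 drops to a single bond, N2-N4 drops to a single bond, and a ring of five atoms closes. The group that varies stands on an atom that gains a bond, and the other end of the alkene, C6, is its direct neighbour.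

What does this one exchange do to the barrier? What does it do to the two new bonds at the transition state, and to the energy at the end of the step?

The setting, unless another is named: electronic energy, ωB97M-V/def2-TZVP//B3LYP-D3(BJ)/def2-SVP, the gas phase, with a barrier measured from the complex of the two partners. In the calculation, going from the acetyl member to the acetamido member raises the barrier in electronic energy above the complex of the two partners at ωB97M-V/def2-TZVP//B3LYP-D3(BJ)/def2-SVP in the gas phase by 2.8 kcal/mol, from 22.9 kcal/mol to 25.7 kcal/mol.

Now the transition states. In both members the reacting atoms form a ring of five atoms, and in the acetyl member the arrangement is s-trans: the carbonyl group on C9 has its oxygen on the side of its bond to C9 away from the double bond C9-C6. The bond orders are of Wiberg's kind, in the IAO basis, at B3LYP-D3(BJ)/def2-SVP. The new bond that touches the varied group is N2-C9, and the question for it and then for N1-C6 is how far each has come. The two members are about the same in the mean share of their change in bond order that the two forming bonds have made, the share of its change in bond order that N2-C9 has made and the share of its change in bond order that N1-C6 has made, all at the transition state. Within the acetamido member, at the transition state of the acetamido member, N2-C9 is less advanced than N1-C6.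

How evenly do the two new bonds form in each member? The synchronicity at the transition state of the acetyl member, 0.78, is larger than that at the transition state of the acetamido member, 0.69. And where do the saddle points stand on the path? The transition state is early in both members. Where does each step end? The reaction energy in electronic energy between the minima at the two ends of the path at ωB97M-V/def2-TZVP//B3LYP-D3(BJ)/def2-SVP in the gas phase for the acetamido member, -20.7 kcal/mol, is higher than that for the acetyl member, -23.1 kcal/mol.

What do the barriers look like at the level of the geometries? The acetyl member has a barrier for the acetyl member of 17.8 kcal/mol in electronic energy above the complex of the two partners at B3LYP-D3(BJ)/def2-SVP in the gas phase. The acetamido member has a barrier for the acetamido member of 20.4 kcal/mol in electronic energy above the complex of the two partners at B3LYP-D3(BJ)/def2-SVP in the gas phase.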